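I begin with the drawing, at the reactant end of the path, with every bond as written on the left: `C/[C:5](=[S+]/[C-:3](c1ccoc1)c1ccoc1)[CH3:4]>>C[C:5](S[CH:3](c1ccoc1)c1ccoc1)=[CH2:4]`.

On the left, sulfur carries a formal plus charge and is bonded to C3 and C5. C3 carries the formal minus charge and two furan rings. Each furan is a five-membered ring with one oxygen. C5 carries a plain methyl group and C4, which is a second methyl group, and H4 is one of the three hydrogens on C4.

On the right, sulfur has no formal charge and is joined to C3 and C5 by single bonds. The former H4 now sits on C3, which keeps its two furan rings. C4 has become a methylene end.

The step drawn here, read from left to right, is a 1,4-shift of a hydrogen in a thiocarbonyl ylide, from an alkyl group on one ylide carbon to the other ylide carbon, giving a vinyl sulfide.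

For my notebook, the bond list is this: H4-C3 forms, H4-C4 breaks, and C4-C5 rises to a double bond. The chain from C4 through C5 and sulfur to C3 holds four atoms, and H4 has to travel from one end of that chain to the other. The methyl group on C5 and both furan rings are drawn alike on both sides, so I set them aside.

One note on the numbers: barriers are counted from the minimum at the reactant end of the path; unless something else is named they are given in electronic energy, in the gas phase, at B3LYP-D3(BJ)/def2-SVP. One note on the bonds: the bond orders are of Wiberg's kind, in the IAO basis.

Now watch H4 with C3 and C4: 23% into the stretch of the path in which the bonds change, the electronic energy at B3LYP-D3(BJ)/def2-SVP in the gas phase stands at 12.6 kcal/mol above the minimum at the reactant end of the path; H4-C3 is 2.01 Å long (bond order 0.09), H4-C4 is 1.13 Å long (0.84).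

Where does the transition state lie on this path? The transition state comes at 50% of the stretch of the path in which the bonds change.

How far have the bond changes come at that point? Judged by how far the bond changes have come at the transition state, 40% on average (under 40% early, over 60% late), the transition state is central; the per cent of the stretch says where it lies on the way, which is another measure.

How high is the climb? The calculation gives a barrier in electronic energy above the minimum at the reactant end of the path at B3LYP-D3(BJ)/def2-SVP in the gas phase that comes to 18.7 kcal/mol. Right beside it stands a barrier in electronic energy above the minimum at the reactant end of the path at ωB97M-V/def2-TZVP//B3LYP-D3(BJ)/def2-SVP in the gas phase that comes to 17.8 kcal/mol.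

Do H4-C3 and H4-C4 change together, or one after the other? Along the path H4-C4 and H4-C3 change together.

And which of the two has gone further at the transition state? At the transition state, H4-C4 and H4-C3 are about equally far along. The path runs in one stage.

Past the top, turn back to H4 and C3: 96% into the stretch of the path in which the bonds change, the electronic energy at B3LYP-D3(BJ)/def2-SVP in the gas phase stands at 9.3 kcal/mol below the minimum at the reactant end of the path; H4-C3 is 1.10 Å long (bond order 0.86), H4-C4 is 1.99 Å long (0.04).

At 96% of that stretch the path is not yet at its end: the energy there lies 15.3 kcal/mol above the minimum at the product end of the path. The whole step carries a reaction energy in electronic energy between the minima at the two ends of the path at B3LYP-D3(BJ)/def2-SVP in the gas phase that comes to -24.6 kcal/mol. With the geometries unchanged, a better level, ωB97M-V/def2-TZVP, gives this step a reaction energy of -31.9 kcal/mol.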